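How high is the barrier when boron moves along this chain, and what does the transition state look like?

Let us take it slowly. Begin with what the forecaster could see before any calculation: the two structures, the bonds that change, the level, the medium and what was asked. It could see no number at all, neither an energy nor a length.

Here is the step as drawn, with labels on the reacting atoms: `COC/[CH:6]=[CH:2]/[CH2:9][B:1](C)C>>COC[C@H:6]([CH:2]=[CH2:9])[B:1](C)C`. As drawn, from left to right, this step is a 1,3-borotropic shift of an allylboron compound.

Read the left side from the methoxy end. A methoxymethyl group stands on C6, C6 is double-bonded to C2, C2 is joined to the methylene carbon C9, and C9 carries B1, which also bears two methyl groups. On the right side B1 sits on C6, which keeps its methoxymethyl group, and C2 and C9 make up a vinyl unit. B1-C6 forms and B1-C9 breaks. C9-C2 rises to a double bond and C2-C6 drops to a single bond. The same atoms appear on both sides, so this is one molecule rearranging.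

From the structures alone, one would expect a cyclic transition state in which boron bridges C6 and C9. The forecaster reasoned that the empty orbital on boron should stabilise that bridged arrangement. It reasoned that the two methyl groups on boron should nudge the barrier upward a little. The forecaster thought the migrating bond reasonably strong. It assumed that the chain would have to twist to let boron reach both ends. The forecaster concluded that the bond strength and the twist should set the barrier. It judged the branched product somewhat less stable, and it concluded that the transition state should sit near the middle of the path. Both boron-carbon distances should be long and nearly equal at that point. The forecaster reasoned that the slight climb from reactant to product should leave the forming B1-C6 marginally the longer of the two, but this runs the Hammond postulate backwards: a climb favours a later transition state with a shorter forming bond.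

Now to the calculation, and to the breaking bond. The optimised path opens with B1-C9 measuring 1.59 Å at the reactant end of the path. The saddle point has B1-C9 measuring 1.87 Å at the transition state. The forecast of 2.22 Å for B1-C9 came out 0.35 Å too long.

Turn to the forming bond. The saddle point also has B1-C6 measuring 1.79 Å. The forecast of 2.28 Å for B1-C6 came out 0.49 Å too long. The path closes with B1-C6 measuring 1.60 Å at the product end of the path. B1-C9 at the transition state, 1.87 Å, is longer than B1-C6, 1.79 Å. The forecast that B1-C6 would be the longer of the two does not hold.

Bond orders come next, with a word on terms: by bond order is meant the Wiberg bond order in the IAO basis, by charge the IAO charge, at B3LYP-D3(BJ)/def2-SVP. The saddle point carries a bond order of 0.60 for B1-C6 at the transition state beside a bond order of 0.55 for B1-C9. Along the carbon chain it carries a bond order of 1.32 for C9-C2 beside a bond order of 1.22 for C2-C6.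

How far have the bonds to boron come at that point? B1-C6 has covered 63% of the way to its product bond order. B1-C9 has covered 45% of the way to its product bond order. On average the two forming and breaking bonds stand at 54% of their change in bond order. The blind forecast that the transition state would be central holds: the saddle point is central. B1-C6 is further along than B1-C9 at the transition state, and along the path the bonds change in one stage.

What about the charges on the atoms involved? The path opens with a charge of 0.36 e on B1 at the reactant end of the path and comes to a charge of 0.19 e on B1 at the transition state. The methylene end carries a charge of -0.38 e on C9 at the reactant end of the path and then a charge of -0.30 e on C9 at the transition state. The other end of the chain carries a charge of -0.17 e on C6 at the reactant end of the path and then a charge of -0.19 e on C6 at the transition state.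

That leaves the energies, which answer the first half of your question. What follows is free energy (harmonic, 1 M) at ωB97M-V/def2-TZVP on geometries from B3LYP-D3(BJ)/def2-SVP in the gas phase wherever nothing else is named, with each barrier counted from the reactant at its lowest located minimum. The two ends of the step are separated by a reaction energy of 1.7 kcal/mol in free energy (harmonic, 1 M) between the separate, relaxed molecules of the two sides at ωB97M-V/def2-TZVP//B3LYP-D3(BJ)/def2-SVP in the gas phase.

Does a surrounding medium change the climb? Going from the gas phase to the SMD (solvation model based on density) continuum model of acetonitrile at B3LYP-D3(BJ)/def2-SVP, in electronic energy, moves the barrier, counted from the reactant at its lowest located minimum, by 0.5 kcal/mol, which counts as about the same. Going from the gas phase to the SMD (solvation model based on density) continuum model of toluene at B3LYP-D3(BJ)/def2-SVP, in electronic energy, moves the barrier, counted from the reactant at its lowest located minimum, by 0.0 kcal/mol, which counts as about the same.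

Now the barrier itself, across the methods: on the geometries optimised at B3LYP-D3(BJ)/def2-SVP, the saddle point's and those of the minima on both sides, the barrier in free energy (harmonic, 1 M) above the reactant at its lowest located minimum in the gas phase comes to 19.2 kcal/mol at B3LYP-D3(BJ)/def2-SVP, 15.3 kcal/mol at M06-2X/def2-TZVP, 18.2 kcal/mol at ωB97X-D/6-311+G(d,p), 16.3 kcal/mol at ωB97X-D/def2-SVP and 17.1 kcal/mol at ωB97M-V/def2-TZVP. The blind forecast of 15.0 kcal/mol for the barrier in free energy (harmonic, 1 M) above the reactant at its lowest located minimum at ωB97M-V/def2-TZVP//B3LYP-D3(BJ)/def2-SVP in the gas phase came out 2.1 kcal/mol too low.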